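`C[CH:3]([N:2]=[C:7]=O)[NH:1]O`

What sits on C3? A methyl group, a hydrogen and two nitrogens, N1 and N2. What sits on those nitrogens? N1 bears a hydroxyl group and a hydrogen, while N2 is doubly bonded to C7, and C7 is doubly bonded to an oxygen. The reaction as drawn is `C[CH:3]([N:2]=[C:7]=O)[NH:1]O>>C/[CH:3]=[N:2]/[C:7](=O)[NH:1]O`. Read off the two sides, N1-C7 forms, C3-N1 breaks, N2-C7 drops to a single bond and C3-N2 rises to a double bond. N1 thus moves from C3 to C7. At the transition state the reacting atoms form a ring of four atoms.

The forecaster reasoned that the lone pair on N1 should attack C7 and push electrons onto N2. That density should then build the new double bond to C3 and expel N1. The forecaster expected N1-C7 to form ahead of the cleavage of C3-N1, since that cleavage would need a push from N2 that should develop only after the addition. It pictured a path in two recognisable stages: a ring-closing addition, then a ring-opening cleavage that would release the imine. The forecaster judged that the transition state should be a compromise between these stages and sit roughly midway along the path. The forecaster reasoned that the four-membered ring and the disturbed cumulated double bonds should cost energy, and that the electrophilic C7 and the intramolecular geometry should offset part of that cost.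

Now the calculation, and its terms: unless something else is named, an energy here is an electronic energy at B3LYP-D3(BJ)/def2-SVP in the gas phase, and a barrier is counted from the minimum at the reactant end of the path. Also, by bond order is meant the Wiberg bond order in the IAO basis, by charge the IAO charge.

Which lengths do N1-C7 and C3-N1 have on the climb? 24% into the stretch of the path in which the bonds change, the electronic energy at B3LYP-D3(BJ)/def2-SVP in the gas phase stands at 34.0 kcal/mol above the minimum at the reactant end of the path; N1-C7 is 1.67 Å long (bond order 0.58), C3-N1 is 1.58 Å long (0.85).

Does either of these two bonds change ahead of the other? N1-C7 is half changed at 25% of the stretch of the path in which the bonds change, and C3-N1 is half changed at 46% of that stretch. Concerning the sequence, the blind forecast that N1-C7 would change before C3-N1 along the path holds: along the path C3-N1 lags behind N1-C7. As for the shape of the path, the forecast that the path would run in two stages does not hold: along the path the bonds change in one stage.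

Where does the saddle point lie on that stretch? The transition state lies at 45% of the stretch of the path in which the bonds change. The blind forecast that the transition state would be central holds: judged by how far the bond changes have come, the transition state is central.

How high is it? The calculation gives a 41.8 kcal/mol barrier in electronic energy above the minimum at the reactant end of the path at B3LYP-D3(BJ)/def2-SVP in the gas phase. Beside it stands a 41.5 kcal/mol barrier in electronic energy above the minimum at the reactant end of the path at ωB97M-V/def2-TZVP//B3LYP-D3(BJ)/def2-SVP in the gas phase. For the height, the blind forecast of 28.0 kcal/mol for the barrier in electronic energy above the minimum at the reactant end of the path at B3LYP-D3(BJ)/def2-SVP in the gas phase was 13.8 kcal/mol too low.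

And N1-C7 and C3-N1 beyond the saddle point? 99% into the stretch of the path in which the bonds change, the electronic energy at B3LYP-D3(BJ)/def2-SVP in the gas phase stands at 14.8 kcal/mol above the minimum at the reactant end of the path; N1-C7 is 1.41 Å long (bond order 1.09), C3-N1 is 2.50 Å long (0.07). The point at 99% of that stretch is not the path's end: its energy stands 11.2 kcal/mol above the minimum at the product end of the path. The step carries a 3.6 kcal/mol reaction energy in electronic energy between the minima at the two ends of the path at B3LYP-D3(BJ)/def2-SVP in the gas phase.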